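`COC(=O)c1ccc([C:6]#[N+:4][N-:3][C:9](OC)=[CH2:8])cc1`

The reacting atoms form an open chain of five. C6 carries a benzene ring whose para position bears a methyl ester group, and C6 is joined by a triple bond to N4, which has a formal positive charge. N3 is bonded to N4 and to C9 and has a formal negative charge. C9 carries a methoxy group and is joined by a double bond to C8, a methylene end. The reaction as drawn is `COC(=O)c1ccc([C:6]#[N+:4][N-:3][C:9](OC)=[CH2:8])cc1>>COC(=O)c1ccc([C:6]2=[N:4][N:3]=[C:9](OC)[CH2:8]2)cc1`. One bond forms, C6-C8, and it joins the two ends of the chain. The drawing rearranges other bonds as well: C6-N4 is triple on the left and double on the right, C9-C8 drops to a single bond, and N3-C9 rises to a double bond. The formal charges on N4 and N3 are gone on the right. C6 still carries the benzene ring and C9 still carries the methoxy group, while C8 is now bonded to both C6 and C9. The ring of the drawn product has five members, two of them nitrogen atoms. The step drawn here, read from left to right, is a 1,5-electrocyclisation of an N-vinyl nitrile imine.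

The drawing leaves the energies and the course of the bond changes open. For what comes next, unless the sentence names something else, read every energy as electronic energy at B3LYP-D3(BJ)/def2-SVP in the gas phase and every barrier as measured from the minimum at the reactant end of the path. Further, bond orders are Wiberg bond orders in the IAO basis. The path has a single stage. The bond to watch along the path is C6-C8, the new link between the two end atoms of the chain. 26% into the stretch of the path in which the bonds change, the electronic energy at B3LYP-D3(BJ)/def2-SVP in the gas phase stands at 14.0 kcal/mol above the minimum at the reactant end of the path; C6-C8 is 2.51 Å long (bond order 0.27). Where does the transition state lie? The transition state is reached at 28% of the stretch of the path in which the bonds change. How high is the climb to it? The climb comes out as a barrier of 14.0 kcal/mol in electronic energy above the minimum at the reactant end of the path at B3LYP-D3(BJ)/def2-SVP in the gas phase. Beside that figure stands a barrier of 11.2 kcal/mol in electronic energy above the minimum at the reactant end of the path at ωB97M-V/def2-TZVP//B3LYP-D3(BJ)/def2-SVP in the gas phase. How far has the forming bond come at the transition state? Early or late is judged here by the bond order: the forming bond has come 24% of its way at the transition state (early under 40%, late over 60%), which makes it early; the place on the way, in per cent of the stretch, is a second measure. At what place on the stretch does C6-C8 reach the midpoint of its change? C6-C8 is half changed at 48% of the stretch of the path in which the bonds change. Then C6-C8 is read once more, at a place past the barrier. 75% into the stretch of the path in which the bonds change, the electronic energy at B3LYP-D3(BJ)/def2-SVP in the gas phase stands at 7.8 kcal/mol below the minimum at the reactant end of the path; C6-C8 is 1.95 Å long (bond order 0.82). At 75% of that stretch the path is not yet at its end: the energy there lies 37.9 kcal/mol above the minimum at the product end of the path. Over the whole step the calculation gives a reaction energy of -45.7 kcal/mol in electronic energy between the minima at the two ends of the path at B3LYP-D3(BJ)/def2-SVP in the gas phase. B3LYP-D3(BJ)/def2-SVP puts this step's reaction energy too high: on the same geometries ωB97M-V/def2-TZVP gives -57.2 kcal/mol.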